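The bonds to make in `O=[C:1]=[CH:8]Cl.CC[C:4](C)=[C:3]=O>>CC[C@:4]1(C)[C:1](=O)[C@H:8](Cl)[C:3]1=O` are C8-C3 and C1-C4, and the bonds to take from double to single are C8-C1 and C4-C3. As drawn, from left to right, this step is a [2+2] cycloaddition of two ketenes to a cyclobutane-1,3-dione.

Nothing breaks outright in the drawing: two bonds form, C8-C1 drops to a single bond, and C4-C3 drops to a single bond. The left-hand molecule is chloroketene. C1 is its central carbon, with one double bond to oxygen and another to C8. C8 is the terminal carbon and bears one hydrogen and the chlorine. The right-hand molecule is also a ketene, with C3 as its central carbon, double-bonded to oxygen and to C4. C4 is the terminal carbon; it bears a methyl group and an ethyl group and has no hydrogen.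

The pairing is crosswise: each central carbon bonds to the terminal carbon of the other ketene. C8-C3 is the new bond from the chlorine-bearing carbon to the central carbon of the other ketene. C1-C4 is the new bond from the central carbon of chloroketene to the carbon with the methyl and ethyl groups.

What is new in the product is a four-membered ring made only of carbon. C1 and C3 are its two ketone carbons, each with its carbon-oxygen double bond kept, and C8 and C4 stand between them. C8 is now a ring carbon with its hydrogen and chlorine, and C4 is a quaternary ring carbon with its methyl and ethyl groups. The drawing gives C4 and C8 each a defined configuration.

Electronic energies in the gas phase, barriers from the separated molecules; both levels on geometries from B3LYP-D3(BJ)/def2-SVP. Between B3LYP-D3(BJ)/def2-SVP and ωB97M-V/def2-TZVP this step's barrier moves by +5.5 kcal/mol: from 16.8 kcal/mol to 22.3 kcal/mol. Over 99 steps of the class, computed alike, that change has a median of +4.6 kcal/mol; its middle eight tenths run from +3.6 kcal/mol to +5.9 kcal/mol: this step lies inside that span. What to allow for on a next step of this class computed alike: 1.3 kcal/mol around the barrier at B3LYP-D3(BJ)/def2-SVP with the class's median added, as in eight of ten or more of these steps. On this step itself 16.8 kcal/mol with the median added gives 21.4 kcal/mol, 0.9 kcal/mol from the 22.3 kcal/mol at ωB97M-V/def2-TZVP: within that allowance; taken as it is, the barrier at B3LYP-D3(BJ)/def2-SVP misses that at ωB97M-V/def2-TZVP by 5.5 kcal/mol; this step is one of the 99 steps counted.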